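The bonds to be made and broken are named by the atom labels of the reaction `CO[B:6](OC)[CH2:7][C:2]#[C:3]C#N.C[CH:5]=[O:1]>>CO[B:6](OC)[O:1][C@@H:5](C)[C:3](C#N)=[C:2]=[CH2:7]`. The step drawn here, read from left to right, is a propargylboration of an aldehyde, in which the far end of the triple bond takes the carbonyl carbon over a ring of six. On the left stand two molecules. One is a boronic ester: B6 carries two methoxy groups and the methylene carbon C7, C7 is joined to C2, and C2 is triply bonded to C3, which bears a cyano group. The other is acetaldehyde, whose carbonyl carbon C5 bears a methyl group and one hydrogen and is doubly bonded to O1. On the right stands one molecule, a borate ester. New on the product side are C3-C5 and B6-O1, and C7-B6 is gone. O1-C5 drops to a single bond, and C2-C7 rises to a double bond. C3-C2 is triple on the left and double on the right. C3, C2 and C7 now form an allene, with the cyano group on C3 and a terminal methylene group at C7. C5 is a stereocentre, drawn with one configuration, and holds O1, C3, the methyl group and a hydrogen. B6 is bonded to three oxygens: O1 and those of the two methoxy groups. Each reaction energy is taken between the separate, relaxed molecules of the two sides; the energies are electronic, in the gas phase; the two levels differ in how the energy is computed, not in the structures: the geometries are those of B3LYP-D3(BJ)/def2-SVP. At B3LYP/def2-SVP this step's reaction energy is -36.4 kcal/mol; at B3LYP-D3(BJ)/def2-SVP it is -42.5 kcal/mol; the shift is -6.1 kcal/mol. For this class (34 counted steps), the same change of level shifts the reaction energy by -5.1 kcal/mol in the median, by -6.5 kcal/mol to -4.4 kcal/mol in eight of ten; this step is among those counted and lies inside that span. As to a further step of the class, its reaction energy at B3LYP/def2-SVP less 5.1 kcal/mol stands for the one at B3LYP-D3(BJ)/def2-SVP, with a margin of 1.4 kcal/mol (how far that span reaches from its median); that margin is on the change of level alone. Worked on this step, -36.4 kcal/mol less 5.1 kcal/mol makes -41.5 kcal/mol, against -42.5 kcal/mol at B3LYP-D3(BJ)/def2-SVP; the two values lie 1.0 kcal/mol apart, inside the margin.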